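Notes to self on what "the barrier" means for this one. Look at the reacting atoms of the two partners first. In `[CH:6]#[N+:3][CH2-:9]`, C6 carries one hydrogen and is triple-bonded to N3, which has the formal positive charge. C9 is a methylene end with the formal negative charge. In `COC(OC)[CH:1]=[C:2](C)C`, C1 carries one hydrogen and the dimethoxymethyl group, and C2 carries two methyl groups. The whole step as drawn is `[CH:6]#[N+:3][CH2-:9].COC(OC)[CH:1]=[C:2](C)C>>COC(OC)[C@@H:1]1[CH:6]=[N:3][CH2:9][C:2]1(C)C`.

The step drawn here, read from left to right, is a 1,3-dipolar cycloaddition of a nitrile ylide to an alkene.

Two bonds form, C6-C1 and C9-C2, and C1-C2 drops to a single bond. The drawn product has a five-membered ring with a carbon-nitrogen double bond in it.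

How high should the barrier be? The forecaster reasoned that the ylide was a strongly nucleophilic dipole and that this alkene was an unactivated partner. It reasoned that the frontier orbital gap would be wider than with an acceptor-substituted alkene. The forecaster expected a further increase in the barrier from C9 having to close onto the fully substituted C2. For the energy of the whole step, the forecaster reasoned that two pi bonds would give way to two new carbon-carbon sigma bonds. It expected a strongly exothermic step, trimmed somewhat by the quaternary centre and the neighbouring dimethoxymethyl group.

Now the convention for these notes: unless the sentence names something else, read every energy as electronic energy at ωB97M-V/def2-TZVP on geometries from B3LYP-D3(BJ)/def2-SVP in the gas phase and every barrier as measured from the separated molecules. For this step the calculation finds a barrier of 10.0 kcal/mol above the separated molecules, in electronic energy at ωB97M-V/def2-TZVP//B3LYP-D3(BJ)/def2-SVP in the gas phase. The blind forecast of 12.0 kcal/mol for the barrier in electronic energy above the separated molecules at ωB97M-V/def2-TZVP//B3LYP-D3(BJ)/def2-SVP in the gas phase turned out 2.0 kcal/mol too high, which counts as a hit.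

Where does the count start, though? The two partners also form a complex, and that minimum at the reactant end of the path is a second zero. Measured from there, the saddle point sits at a barrier of 14.3 kcal/mol above the complex of the two partners, in electronic energy at ωB97M-V/def2-TZVP//B3LYP-D3(BJ)/def2-SVP in the gas phase. Counted from the complex of the two partners the barrier in electronic energy at B3LYP-D3(BJ)/def2-SVP in the gas phase is 6.0 kcal/mol higher than counted from the separated molecules. The depth of the complex is no sharp number here: in a double-zeta basis close partners borrow each other's basis functions, and that lowers both the complex and the transition state by a few kcal/mol against the separated molecules.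

Next question: what changes when the structures stay fixed and only the energy method is swapped? Keeping the structures of the saddle point and of the minima on both sides as B3LYP-D3(BJ)/def2-SVP gave them, the barrier in electronic energy above the separated molecules in the gas phase is 7.1 kcal/mol at B3LYP-D3(BJ)/def2-SVP, 8.5 kcal/mol at M06-2X/6-311+G(d,p), 7.2 kcal/mol at M06-2X/6-31G(d), 11.7 kcal/mol at ωB97X-D/def2-TZVP and 10.0 kcal/mol at ωB97M-V/def2-TZVP. Taking the shifts one method at a time, set against B3LYP-D3(BJ)/def2-SVP, M06-2X/6-31G(d)//B3LYP-D3(BJ)/def2-SVP moves the barrier, counted from the separated molecules, by 0.1 kcal/mol: the two values count as about the same; both barriers are in electronic energy in the gas phase. Next in line, set against B3LYP-D3(BJ)/def2-SVP, M06-2X/6-311+G(d,p)//B3LYP-D3(BJ)/def2-SVP raises the barrier, counted from the separated molecules, by 1.4 kcal/mol; both barriers are in electronic energy in the gas phase. Third of the set, set against B3LYP-D3(BJ)/def2-SVP, ωB97X-D/def2-TZVP//B3LYP-D3(BJ)/def2-SVP raises the barrier, counted from the separated molecules, by 4.6 kcal/mol; both barriers are in electronic energy in the gas phase.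

Where does the step lead?

The step has a reaction energy of -74.7 kcal/mol between the separate, relaxed molecules of the two sides, in electronic energy at ωB97M-V/def2-TZVP//B3LYP-D3(BJ)/def2-SVP in the gas phase. The blind forecast of -61.0 kcal/mol for the reaction energy in electronic energy between the separate, relaxed molecules of the two sides at ωB97M-V/def2-TZVP//B3LYP-D3(BJ)/def2-SVP in the gas phase turned out 13.7 kcal/mol too high. The path shows a reaction energy of -70.4 kcal/mol between the minima at the two ends of the path, in electronic energy at ωB97M-V/def2-TZVP//B3LYP-D3(BJ)/def2-SVP in the gas phase. The calculation also has a reaction energy of -61.9 kcal/mol between the minima at the two ends of the path, in electronic energy at B3LYP-D3(BJ)/def2-SVP in the gas phase.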